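`C[Se@:5]([C@@H:7](C#N)[CH3:1])=[O:3]>>N#C[CH:7]=[CH2:1].C[Se:5][OH:3]`

`CN(C)C(=O)[C@H:7]([CH3:1])[Se@:5](C)=[O:3]>>CN(C)C(=O)[CH:7]=[CH2:1].C[Se:5][OH:3]`

Taken from left to right as drawn, each of the two reactions is a selenoxide syn elimination.

The 1-cyanoethyl member and the 1-(dimethylcarbamoyl)ethyl member share one reacting core: on the left-hand side of each, a single molecule has Se5 double-bonded to O3 and singly bonded to C7, and C7 is joined to C1, a methyl carbon that bears H1. On the right-hand side of each stand two molecules: an alkene with C7 and C1 as its double-bonded carbons, and a selenium compound in which Se5 carries O3 and O3 carries the former H1. That selenium compound is identical in the two members. The right-hand side has one new bond, H1-O3; H1-C1 and C7-Se5 are lost. C1-C7 rises to a double bond, and Se5-O3 drops to a single bond. The two members differ in one group: C7 bears a cyano group in the 1-cyanoethyl member and a dimethylcarbamoyl group in the 1-(dimethylcarbamoyl)ethyl member. On the left-hand side this group stands on C7 beside Se5 and C1. On the right-hand side it stands on C7 of the alkene. On both sides, then, it sits directly on an atom whose bonds change.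

Neither kind of energy has structures of its own: structures and harmonic frequencies are those of B3LYP-D3(BJ)/def2-SVP; for both members the reaction energy is taken between the separate, relaxed molecules of the two sides, right-hand side less left-hand side; only the kind of energy changes; level and medium stay B3LYP-D3(BJ)/def2-SVP and the gas phase; lower means more negative or less positive, and a lower member is named only where the two differ by more than 1.0 kcal/mol; each free energy is that of ideal gases at 1 atm and 298.15 K; one molecule ends as two in both reactions: translation and rotation are gained at the cost of vibration, a gain of entropy that the free energy counts and the electronic energy does not.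

The 1-cyanoethyl member's reaction energy in electronic energy amounts to 2.5 kcal/mol, the 1-(dimethylcarbamoyl)ethyl member's to 8.1 kcal/mol: the 1-cyanoethyl member is lower in reaction energy by 5.6 kcal/mol.

Taken in free energy, the reaction energy is -11.4 kcal/mol in the 1-cyanoethyl member's case and -7.4 kcal/mol in the 1-(dimethylcarbamoyl)ethyl member's: a difference of 4.0 kcal/mol, and the 1-cyanoethyl member lies lower.

Run the 1-(dimethylcarbamoyl)ethyl member's reaction forwards and the 1-cyanoethyl member's backwards, on paper: the energy of that exchange is the 1-(dimethylcarbamoyl)ethyl member's reaction energy less the 1-cyanoethyl member's.

From electronic energy to free energy, -13.9 kcal/mol is the shift of the 1-cyanoethyl member's reaction energy and -15.5 kcal/mol that of the 1-(dimethylcarbamoyl)ethyl member's; that takes the difference from +5.6 kcal/mol to +4.0 kcal/mol: a change of 1.6 kcal/mol.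

From 71 reactions of this class 67 pairs were formed and counted: a reaction energy shifts by 15.4 kcal/mol in the median, a difference by 0.7 kcal/mol (sizes only); eight in ten differences change by 1.5 kcal/mol at most; a lower member can be named in electronic energy in 49 pairs: in free energy the same member is lower in 42, the other in 1, and the call is too close in 6; this pair is one of the pairs counted for the class.

For one more pair from the class, take the difference in free energy to be its value in electronic energy: within 1.5 kcal/mol of that value eight times out of ten; the ranking is kept in 42 of 49 ranked pairs; a difference changes by 0.7 kcal/mol in the median, a reaction energy on its own shifts by 15.4 kcal/mol: at least twice as much; what is measured is the change of the kind of energy, not the error of the harmonic treatment.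

Held against that rule, this pair's difference changes by 1.6 kcal/mol, outside the rule's 1.5 kcal/mol; in electronic energy as in free energy, the lower reaction energy belongs to the 1-cyanoethyl member.

How often such an estimate holds was counted on some computed cases of the class; for further cases it may hold less often.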